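As drawn, `Fc1ccc([C:1]#[N+:6][O-:4])cc1` carries a para-fluorophenyl ring on C1, and C1 is joined through N6 to the terminal O4, with a formal positive charge on N6 and a negative one on O4. In `COC[CH:2]=[CH2:5]` the alkene carbon C2 bears a methoxymethyl group, while C5 is an unsubstituted methylene end.

The product `COC[C@@H:2]1[O:4][N:6]=[C:1](c2ccc(F)cc2)[CH2:5]1` tells which bonds must change. C1-C5 forms and O4-C2 forms, so the substituted alkene carbon ends up next to oxygen. C5-C2 drops to a single bond, and C1-N6 drops from a triple to a double bond. At the saddle point the reacting atoms make a ring of five.

How high is the climb to that saddle point? The question has several answers, and each needs its convention named. For what comes next, unless something else is named, an energy here is an electronic energy at ωB97M-V/def2-TZVP on geometries from B3LYP-D3(BJ)/def2-SVP in the gas phase, and a barrier is counted from the separated molecules.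

Under that convention the calculation finds a 12.9 kcal/mol barrier in electronic energy above the separated molecules at ωB97M-V/def2-TZVP//B3LYP-D3(BJ)/def2-SVP in the gas phase.

What does zero-point energy do to this number? With it included, the result is a 14.0 kcal/mol barrier in electronic energy with zero-point energy above the separated molecules at ωB97M-V/def2-TZVP//B3LYP-D3(BJ)/def2-SVP in the gas phase.

What does the step to enthalpy bring? The same saddle point then stands for a 13.5 kcal/mol barrier in enthalpy above the separated molecules at ωB97M-V/def2-TZVP//B3LYP-D3(BJ)/def2-SVP in the gas phase. On the geometry level itself, going from electronic energy to enthalpy at B3LYP-D3(BJ)/def2-SVP in the gas phase moves the barrier, counted from the separated molecules, by 0.6 kcal/mol, which counts as about the same.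

The free energy of activation is the difference in free energy between the transition state and the chosen starting point, the quantity that enters a rate expression.

How does the barrier look in that kind of energy? The harmonic treatment yields a 25.8 kcal/mol barrier in free energy (harmonic, 1 atm) above the separated molecules at ωB97M-V/def2-TZVP//B3LYP-D3(BJ)/def2-SVP in the gas phase. On the geometry level, going from electronic energy to free energy (harmonic, 1 atm) at B3LYP-D3(BJ)/def2-SVP in the gas phase raises the barrier, counted from the separated molecules, by 12.9 kcal/mol.

Does the handling of the low vibrational modes matter? Treated the other way, the computed value is a 26.9 kcal/mol barrier in free energy (low modes after Grimme, 1 atm) above the separated molecules at ωB97M-V/def2-TZVP//B3LYP-D3(BJ)/def2-SVP in the gas phase.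

And the standard state? Changing it alone leads to a 25.0 kcal/mol barrier in free energy (low modes after Grimme, 1 M) above the separated molecules at ωB97M-V/def2-TZVP//B3LYP-D3(BJ)/def2-SVP in the gas phase.

So far every count began at two molecules apart from each other. What if the count begins at the complex that they form beforehand? The bare energy then comes out as a 16.0 kcal/mol barrier in electronic energy above the complex of the two partners at ωB97M-V/def2-TZVP//B3LYP-D3(BJ)/def2-SVP in the gas phase. For the free energy from this zero, the optimised structures give an 18.6 kcal/mol barrier in free energy (low modes after Grimme, 1 atm) above the complex of the two partners at ωB97M-V/def2-TZVP//B3LYP-D3(BJ)/def2-SVP in the gas phase.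

How far apart do the two zeros lie on the level of the geometries? There, counted from the complex of the two partners the barrier in electronic energy at B3LYP-D3(BJ)/def2-SVP in the gas phase is 4.6 kcal/mol higher than counted from the separated molecules. Keep basis-set superposition in mind: with a double-zeta basis, partners that sit close use each other's basis functions, so the complex and the saddle point both come out a few kcal/mol too low relative to the separated molecules.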